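Two carbon-carbon bonds have to be made in `N#C/[CH:8]=[CH:6]\[CH:3]=[CH2:5].C/[CH:9]=[CH:1]/C=O>>C[C@@H:9]1[CH2:5][CH:3]=[CH:6][C@H:8](C#N)[C@H:1]1C=O`: C5-C9 and C8-C1. Nothing has to break outright. C9-C1 drops to a single bond, as do C5-C3 and C6-C8, and C3-C6 rises to a double bond. As drawn, from left to right, this step is a Diels-Alder reaction.

Reading the drawing, the chain C5, C3, C6, C8 carries the cyano group on C8, and the unit C9, C1 carries a methyl group on C9 and an aldehyde group on C1. C5-C9 joins one end of the chain to the carbon with the methyl group and C8-C1 joins the other end to the carbon with the aldehyde group, so a ring of six carbons closes, with the new double bond between C3 and C6. At the transition state the reacting atoms form a ring of six atoms, in an endo arrangement, with the aldehyde carbonyl group s-cis to the C9-C1 double bond.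

A chemist planning this reaction asks for one number, the barrier, yet one saddle point carries several. How high is it on the bare energy surface? How far does that figure move once the vibrations are counted, and once heat and temperature come in? Does the treatment of the low modes change it, and what does the choice of standard state do?

A common footing comes before any figure. The level is ωB97M-V/def2-TZVP//B3LYP-D3(BJ)/def2-SVP in the gas phase and the energies are given in electronic energy, unless something else is named; a barrier is counted from the separated molecules. The bare figure for this saddle point is a barrier in electronic energy above the separated molecules at ωB97M-V/def2-TZVP//B3LYP-D3(BJ)/def2-SVP in the gas phase that comes to 20.6 kcal/mol.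

The next rung of the ladder is zero-point energy. Going from electronic energy to electronic energy with zero-point energy at B3LYP-D3(BJ)/def2-SVP in the gas phase raises the barrier, counted from the separated molecules, by 2.2 kcal/mol. On the next rung the step shows a barrier in enthalpy above the separated molecules at ωB97M-V/def2-TZVP//B3LYP-D3(BJ)/def2-SVP in the gas phase that comes to 21.7 kcal/mol.

The free energy of activation is the difference in free energy between the transition state and the reactants, at a stated temperature and standard state. Taken that way, the step carries a barrier in free energy (harmonic, 1 atm) above the separated molecules at ωB97M-V/def2-TZVP//B3LYP-D3(BJ)/def2-SVP in the gas phase that comes to 36.6 kcal/mol.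

The low modes get their own treatment next. Handled that way, the saddle point has a barrier in free energy (low modes after Grimme, 1 atm) above the separated molecules at ωB97M-V/def2-TZVP//B3LYP-D3(BJ)/def2-SVP in the gas phase that comes to 36.9 kcal/mol.

The last rung is the standard state, the change from a pressure to a concentration. The calculation then arrives at a barrier in free energy (harmonic, 1 M) above the separated molecules at ωB97M-V/def2-TZVP//B3LYP-D3(BJ)/def2-SVP in the gas phase that comes to 34.7 kcal/mol. Beside it stands a barrier in free energy (low modes after Grimme, 1 M) above the separated molecules at ωB97M-V/def2-TZVP//B3LYP-D3(BJ)/def2-SVP in the gas phase that comes to 35.0 kcal/mol.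

What remains is where the step leads, the ring `C[C@@H]1CC=C[C@H](C#N)[C@H]1C=O`. Closing the ring carries a -32.6 kcal/mol reaction energy in electronic energy between the minima at the two ends of the path at ωB97M-V/def2-TZVP//B3LYP-D3(BJ)/def2-SVP in the gas phase. Beside that figure stands a -27.0 kcal/mol reaction energy in electronic energy between the minima at the two ends of the path at B3LYP-D3(BJ)/def2-SVP in the gas phase.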